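Question: for the reaction `C[C:9](=[O:2])[C:3](C(F)(F)F)=[C:6]=[O:10].CS(=O)(=O)/[N:8]=[CH:7]/C>>CS(=O)(=O)[N:8]1[C:6](=[O:10])[C:3](C(F)(F)F)=[C:9](C)[O:2][C@@H:7]1C`, which bonds change, and how high is the barrier of this step under each of the conditions computed?

The left-hand molecule is a ketene: C6 is bonded by double bonds to O10 and to C3. C3 carries two groups, the trifluoromethyl group and an acetyl group, and the acetyl group has C9 as its carbonyl carbon, with O2 on it and a methyl group beside it. The right-hand molecule is an imine: N8 carries the methanesulfonyl group, and C7, joined to N8 by a double bond, carries a methyl group and one hydrogen. The atoms that meet stand at the ends of two stretches: the four-atom stretch O2, C9, C3, C6 on one side and the two-atom stretch C7, N8 on the other. The product shows how they are joined: O2 is bonded to C7 and C6 to N8, which closes a six-membered ring running N8, C6, C3, C9, O2, C7. Two bonds form, then, O2-C7 and C6-N8. C9-C3 rises to a double bond, and O2-C9, C3-C6 and C7-N8 each drop to a single bond. In the product, C6 is a carbonyl carbon bearing O10, the carbon-carbon double bond of the ring carries the trifluoromethyl group on C3 and the methyl group on C9, and C7 is a stereocentre with O2, N8, a methyl group and a hydrogen on it. N8 keeps its methanesulfonyl group.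

No structure was relaxed in a solvent: each number there rests on single points at the gas-phase geometries and is set against the gas phase; energies are electronic, at B3LYP-D3(BJ)/def2-SVP, the barrier counted from the complex of the two partners; 0.5 kcal/mol or less counts as about the same. The calculation gives this step a barrier of 11.0 kcal/mol in the gas phase. Acetonitrile lowers the barrier by 3.2 kcal/mol in the conductor-like model and lowers it by 4.1 kcal/mol in SMD. Toluene lowers the barrier by 1.8 kcal/mol in the conductor-like model and lowers it by 2.4 kcal/mol in SMD. Of the two solvents in the conductor-like model, acetonitrile gives the lower barrier, by 1.4 kcal/mol. The charges are IAO charges. As drawn, the labelled atoms are O2, C9, C3, C6 and O10 of the ketene and N8 and C7 of the imine, and at them O2-C7 and C6-N8 form while C9-C3 rises to a double bond and O2-C9, C3-C6 and C7-N8 drop to single bonds. Signs aside, the labelled atoms bear about as much charge at the transition state as at the reactant end of the path. Of every 100 steps computed alike whose labelled atoms bear about as much charge, signs aside, at the transition state, acetonitrile in the conductor-like model lowers the barrier in 46, leaves it about the same in 36 and raises it in 18: this step is one of the 46 with the lower barrier; in SMD acetonitrile lowers this step's barrier.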